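Two bonds have to be made in the step `COC(=O)C[N+:7](=[CH2:5])[O-:2].N#C/[CH:4]=[CH:8]\C#N>>COC(=O)C[N:7]1[CH2:5][C@@H:4](C#N)[C@@H:8](C#N)[O:2]1`: C5-C4 forms and O2-C8 forms. No bond is drawn as breaking; C5-N7 drops to a single bond and C4-C8 drops to a single bond. On the left, N7 carries a positive formal charge and O2 a negative one, and the chain on N7 ends in the ester group. C4 and C8 each bear a cyano group. The new ring holds five atoms: N7, C5, C4, C8 and O2. The step drawn here, read from left to right, is a 1,3-dipolar cycloaddition of a nitrone to an alkene. Its transition state is the endo one, with the cyano group as reference.

How high is the barrier of this step? One saddle point carries several numbers, each of them correct. Which kind of energy is meant, and from which starting point is it counted? Energies are given in electronic energy at ωB97M-V/def2-TZVP//B3LYP-D3(BJ)/def2-SVP in the gas phase and a barrier is counted from the separated molecules, unless something else is named. On that footing the climb comes out as a 3.2 kcal/mol barrier above the separated molecules, in electronic energy at ωB97M-V/def2-TZVP//B3LYP-D3(BJ)/def2-SVP in the gas phase. Zero-point energy enters next, with a 4.6 kcal/mol barrier above the separated molecules, in electronic energy with zero-point energy at ωB97M-V/def2-TZVP//B3LYP-D3(BJ)/def2-SVP in the gas phase. Enthalpy comes after it, with a 4.0 kcal/mol barrier above the separated molecules, in enthalpy at ωB97M-V/def2-TZVP//B3LYP-D3(BJ)/def2-SVP in the gas phase. Free energy then brings a 17.3 kcal/mol barrier above the separated molecules, in free energy (harmonic, 1 atm) at ωB97M-V/def2-TZVP//B3LYP-D3(BJ)/def2-SVP in the gas phase. A separate treatment of the low modes gives an 18.0 kcal/mol barrier above the separated molecules, in free energy (low modes after Grimme, 1 atm) at ωB97M-V/def2-TZVP//B3LYP-D3(BJ)/def2-SVP in the gas phase. The standard state of a free energy names the reference at which each species is counted, a pressure for a gas and a concentration for a dissolved species. On the other reference the calculation has a 15.4 kcal/mol barrier above the separated molecules, in free energy (harmonic, 1 M) at ωB97M-V/def2-TZVP//B3LYP-D3(BJ)/def2-SVP in the gas phase. The treatment of the low modes on that reference has a 16.2 kcal/mol barrier above the separated molecules, in free energy (low modes after Grimme, 1 M) at ωB97M-V/def2-TZVP//B3LYP-D3(BJ)/def2-SVP in the gas phase.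

All of these counts begin at the separated molecules. The two partners also meet in a complex, and this minimum at the reactant end of the path is a starting point of its own. From there the step has a 12.0 kcal/mol barrier above the complex of the two partners, in electronic energy at ωB97M-V/def2-TZVP//B3LYP-D3(BJ)/def2-SVP in the gas phase. The same start carries a 13.2 kcal/mol barrier above the complex of the two partners, in free energy (low modes after Grimme, 1 atm) at ωB97M-V/def2-TZVP//B3LYP-D3(BJ)/def2-SVP in the gas phase. Counted from the complex of the two partners the barrier in electronic energy at B3LYP-D3(BJ)/def2-SVP in the gas phase is 12.8 kcal/mol higher than counted from the separated molecules. One caution: in a basis of this size each partner borrows the other's basis functions once the two are close, which lowers the complex and the transition state by a few kcal/mol against the separated molecules (basis-set superposition).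

Where does the step lead? It ends in the product `COC(=O)CN1C[C@@H](C#N)[C@@H](C#N)O1`. The step has a reaction energy of -24.5 kcal/mol between the minima at the two ends of the path, in electronic energy at ωB97M-V/def2-TZVP//B3LYP-D3(BJ)/def2-SVP in the gas phase. The same path has a reaction energy of -15.1 kcal/mol between the minima at the two ends of the path, in electronic energy at B3LYP-D3(BJ)/def2-SVP in the gas phase.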